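`CCOC(=O)[C:3]1=[C:6](C)[CH2:7][S@@:1](=O)[O:8][CH2:4]1>>CCOC(=O)[C:3]([C:6](C)=[CH2:7])=[CH2:4].O=[S:1]=[O:8]`

`COC(=O)[C:3]1=[C:6](C)[CH2:7][S@:1](=O)[O:8][CH2:4]1>>COC(=O)[C:3]([C:6](C)=[CH2:7])=[CH2:4].O=[S:1]=[O:8]`

The two reactions drawn here belong to one class: read from left to right, each is a retro-hetero-Diels-Alder loss of sulfur dioxide from a sultine to a diene.

The ethoxycarbonyl member carries an ethyl ester on C3, and the methoxycarbonyl member carries a methyl ester there; this is the one group to compare. Each starting material is a six-membered ring of C3, C6, C7, S1, O8 and C4, with a double bond between C3 and C6 and a methyl group on C6. C7 is a ring methylene between C6 and S1, and C4 is a ring methylene between C3 and O8. S1 also holds an oxygen outside the ring by a double bond. In both reactions, C7-S1 and C4-O8 break, which opens the ring in two places, and no new bond forms between atoms that were apart. C6-C3 drops to a single bond, while C7-C6, C3-C4 and O8-S1 each rise to a double bond. The changed group sits on C3, which keeps all its neighbours and stands next to C4, the carbon that parts from O8. The products are sulfur dioxide, made from S1, O8 and the outer oxygen, and a diene with methylene ends at C4 and C7, the methyl group on C6 and the ester on C3.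

For either member a barrier is the height above the reactant at its lowest located minimum; the geometries come from B3LYP-D3(BJ)/def2-SVP for both levels; a gap is called only where it is larger than 1.0 kcal/mol; all barriers here are electronic energies in the gas phase. Each member's transition state is the exo one; the endo paths are not compared here.

The barriers at M06-2X/def2-TZVP are 26.0 kcal/mol for the ethoxycarbonyl member and 24.5 kcal/mol for the methoxycarbonyl member, a gap of 1.5 kcal/mol with the methoxycarbonyl member as the lower.

For the ethoxycarbonyl member the barrier at ωB97M-V/def2-TZVP is 25.5 kcal/mol, for the methoxycarbonyl member it is 24.1 kcal/mol, a gap of 1.4 kcal/mol with the methoxycarbonyl member as the lower.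

The barriers move by -0.5 kcal/mol for the ethoxycarbonyl member and by -0.4 kcal/mol for the methoxycarbonyl member between M06-2X/def2-TZVP and ωB97M-V/def2-TZVP; the methoxycarbonyl member's barrier less the ethoxycarbonyl member's makes a gap of -1.5 kcal/mol before the change and of -1.4 kcal/mol after, a move of 0.1 kcal/mol.

For the 289 pairs counted in this class, which 249 reactions make up, a gap moves by 0.2 kcal/mol in the median where a barrier moves by 0.4 kcal/mol (sizes alone), and by 0.5 kcal/mol or less in eight pairs of ten; of the 155 pairs whose gap is called at M06-2X/def2-TZVP, the order at ωB97M-V/def2-TZVP is the same in 143, the reverse in none and too close to call in 12; this pair is among those counted.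

Should a further pair of this class come up, the gap at M06-2X/def2-TZVP carries over to ωB97M-V/def2-TZVP as it is, within 0.5 kcal/mol in eight cases of ten; a barrier by itself moves by 0.4 kcal/mol in the median, at least twice as far as a gap (0.2 kcal/mol); how true either level is lies outside these numbers.

This pair's gap moves by 0.1 kcal/mol, within the allowance of 0.5 kcal/mol; and the order stands: the lower barrier is the methoxycarbonyl member's at M06-2X/def2-TZVP and at ωB97M-V/def2-TZVP.

How often such an estimate holds was counted on some computed cases of the class; for further cases it may hold less often.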